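Notes to self on this step, structures to begin with. In `[CH2:5]=[N+:7]([O-:9])CC(=O)OC`, C5 is a bare methylene end with two hydrogens and no substituent. N7 is formally positive and carries O9, which is formally negative, and its third substituent is a methylene group that links it to a methyl ester: that methylene stands between N7 and the ester carbonyl carbon. In `[CH:8]#[C:6]COC`, C8 is the terminal alkyne carbon and holds one hydrogen, while C6 carries a methoxymethyl group, with a methylene between C6 and the ether oxygen. The whole step as drawn: `COC(=O)C[N+:7](=[CH2:5])[O-:9].COC[C:6]#[CH:8]>>COC[C:6]1=[CH:8][O:9][N:7](CC(=O)OC)[CH2:5]1`.

The step drawn here, read from left to right, is a 1,3-dipolar cycloaddition of a nitrone to an alkyne.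

Now walk the atoms through. Two bonds form. C5-C6 is a new bond that joins the methylene end to the alkyne carbon with the methoxymethyl group. O9-C8 is a new bond that joins the oxygen to the alkyne carbon with the hydrogen. C5-N7 drops to a single bond. C6-C8 goes from the triple bond of the alkyne to the double bond of the product. Nothing breaks outright as drawn, and every atom of both partners ends up in the one product molecule.

Reading `COC[C:6]1=[CH:8][O:9][N:7](CC(=O)OC)[CH2:5]1` around the ring: C5, C6, C8, O9, N7, and back to C5, which makes a ring of five atoms. Both formal charges are gone from the drawing, with N7 a neutral ring nitrogen and O9 a neutral ring oxygen. C5 is now a ring methylene between N7 and C6. C6 still carries the methoxymethyl group, and C8 still holds its hydrogen, now with O9 as a neighbour. N7 still carries the methylene with the methyl ester on it. No bond inside the ester group or inside the methoxymethyl group changes as drawn, so both stay as spectators in the drawing, each attached at the atom where it began.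

At the saddle point, the reacting atoms C5, C6, C8, O9 and N7 form a ring of five atoms.

Energies are electronic, at B3LYP-D3(BJ)/def2-SVP in the gas phase, counted from the complex of the two partners; how far a bond has come means the share made of its change in Wiberg bond order between the path's two ends. The step has a barrier of 14.3 kcal/mol and a reaction energy of -43.4 kcal/mol. At the saddle point C5-C6 measures 2.24 Å (bond order 0.32) and O9-C8 measures 2.11 Å (bond order 0.32). 31%: so far, on the mean, the two forming bonds have come at the saddle point; over 223 steps of the class, computed alike, the median is 31%, and the middle eight tenths run from 28% to 33%: this step lies inside that span. Cut in two at their median reaction energy, -43.3 kcal/mol, these steps part so: the more downhill half has its saddle points at a median of 29%, the other half at 32%: in this class the bonds have come less far at the saddle points of the more downhill steps; this step is of the more downhill half. Taken class by class, 87 classes computed alike: the classes' saddle points lie at a median of 27% in the third with the most downhill median reaction energies (-107.9 kcal/mol to -31.5 kcal/mol), 39% in the middle third, 51% in the third at the uphill end (-9.5 kcal/mol to +39.7 kcal/mol); this step's class, at -43.3 kcal/mol, belongs to the first third; for related steps textbooks know this direction, the more downhill the earlier the saddle point, as the Hammond postulate. Eight of ten or more of the steps of this step's class keep within 3 points of its median; allow for as much on a next step of the class; less far the more downhill that next step is.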